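In `[H]/N=[C:7](/N)[NH:6][N:9]=[C:4](C)C>>[H]/N=[C:7](/N)[N+:9](=[C:4](C)C)[NH-:6]`, with C7-N9 to be made and N6-C7 to be broken, how large is the correction to the barrier, and what margin does a further step of this kind need? Sorted by what happens to the bonds, this step stands with steps that start from one molecule, from two public data sets, recomputed at one level, in which likewise a carbon-nitrogen bond forms and a carbon-nitrogen bond breaks. In the steps of one class the same bonds change and the same ones share an atom; the members have at most 9 non-hydrogen atoms.

The reactant is one open-chain molecule with no formal charge. C7 is the carbon of a guanidine unit: it bears an imino group, an amino group and N6. N6 carries one hydrogen and has N9 as its other neighbour. N9 carries no hydrogen and stands in a double bond to C4, and C4 bears two methyl groups. C7 and N9 are two bonds apart in the reactant, with N6 between them. The new bond C7-N9 joins these two atoms, and N6-C7 is lost. In the product, N9 has three neighbours, C7, C4 and N6, and a formal positive charge. N6 is now a terminal nitrogen, bonded to N9 alone, with its one hydrogen and a formal negative charge.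

The two barriers are taken from the minimum at the reactant end of the path; one level serves throughout, B3LYP-D3(BJ)/def2-SVP in the gas phase, for geometries and harmonic frequencies too; in this class one molecule passes through the saddle point. Vibrations keep half a quantum each even at absolute zero: the zero-point energy; its change on the way to the saddle point goes into the barrier. This step's barrier is 65.7 kcal/mol in electronic energy and 63.3 kcal/mol with zero-point energy: a correction of -2.4 kcal/mol. Among 49 steps of this class the correction runs from -3.1 kcal/mol to -1.4 kcal/mol in four cases of five, with -2.2 kcal/mol as its median; the step told here lies inside that range. With 2.2 kcal/mol taken off, the electronic barrier met the barrier with zero-point energy within 0.9 kcal/mol in at least four of five counted steps; the same serves for a further step of the class. Here: 63.5 kcal/mol with the median correction, 63.3 kcal/mol by the calculation: 0.2 kcal/mol apart, inside the margin.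

How often such an estimate holds was counted on some computed cases of the class; for further cases it may hold less often.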